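`Cl/[CH:4]=[CH:7]/[CH:5]=[CH2:2].COC(=O)[C:1](Cl)=[CH2:3]`

Which groups sit on the reacting atoms? All four members share one diene, `[CH2:2]=[CH:5]/[CH:7]=[CH:4]/Cl`, whose two terminal carbons are C4 and C2. C4 bears the chlorine and a hydrogen, and C2 is a methylene end. Between them stand C7 and C5, each carrying one hydrogen. The partner is an alkene with a methylene end, C3, and an inner carbon, C1, that bears the ester group and one further group. That further group is what varies. The chloro member has `[CH2:3]=[C:1](Cl)C(=O)OC`, the bromo member `C=C(Br)C(=O)OC`, the fluoro member `C=C(F)C(=O)OC` and the hydroxymethyl member `C=C(CO)C(=O)OC`.

Which bonds change? Two bonds form, C2-C3 and C4-C1. C5-C7 rises to a double bond, and C2-C5, C7-C4 and C3-C1 each drop to a single bond. The chloro member is drawn as `Cl/[CH:4]=[CH:7]/[CH:5]=[CH2:2].COC(=O)[C:1](Cl)=[CH2:3]>>COC(=O)[C@:1]1(Cl)[C@H:4](Cl)[CH:7]=[CH:5][CH2:2][CH2:3]1`. In each member the reacting atoms form a ring of six atoms at the transition state. In the drawn product of the chloro member, `COC(=O)[C@@:1]1(Cl)[CH2:3][CH2:2][CH:5]=[CH:7][C@H:4]1Cl`, a ring of six carbons holds the double bond between C5 and C7, and C1 stands next to C4. The other three products have the same skeleton, each with its own group on C1.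

What differs, and where does it sit? The varied group stands directly on C1, one of the two atoms of the new C4-C1 bond. C4 carries the chlorine of the diene, so this new bond joins two carbons that each bear a group other than hydrogen, whereas C2-C3 joins two methylene ends. The ester group shares C1 with the varied group in every member. As drawn, the members fall into two sets. In the fluoro, chloro and bromo members a halogen atom is bonded directly to C1. In the hydroxymethyl member a carbon is bonded to C1, and that carbon carries the hydroxyl oxygen.

What would the group on C1 do to the barrier? The forecaster reasoned that the group would tune how electron-poor the alkene is and would also press on the C4-C1 contact. It reasoned that chlorine and bromine should stabilise negative and radical character at C1 and should keep the alkene electron-poor. The forecaster expected chlorine to do this at the smallest cost in size. The forecaster expected bromine just behind chlorine, with greater size slightly offsetting greater polarisability. The hydroxymethyl group was thought to be a weak donor of roughly the size of chlorine. Its hydroxyl might pull electron density out of the ester by turning toward the carbonyl oxygen, and the forecaster judged that this would partly compensate and leave the group third. Fluorine should repel negative character at C1 through its lone pairs, and the forecaster expected that this would give it the highest barrier of the four despite its small size.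

How high are the barriers, then? Barriers are counted from the separated molecules; unless something else is named they are given in electronic energy, in the gas phase, at ωB97M-V/def2-TZVP//B3LYP-D3(BJ)/def2-SVP. The blind forecast that the barriers would rise in the order the chloro member, the bromo member, the hydroxymethyl member and the fluoro member holds as far as the calculation tells them apart: in rising order of the barrier in electronic energy above the separated molecules at ωB97M-V/def2-TZVP//B3LYP-D3(BJ)/def2-SVP in the gas phase: the bromo member, 15.7 kcal/mol, and the chloro member, 16.3 kcal/mol, about the same; the hydroxymethyl member, 17.4 kcal/mol; the fluoro member, 18.6 kcal/mol. The four barriers span a range of 2.9 kcal/mol between the lowest and the highest value of the barrier in electronic energy above the separated molecules at ωB97M-V/def2-TZVP//B3LYP-D3(BJ)/def2-SVP in the gas phase in the series.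

Now the reaction energies. Ring closure comes with a reaction energy for the chloro member of -49.1 kcal/mol in electronic energy between the separate, relaxed molecules of the two sides at ωB97M-V/def2-TZVP//B3LYP-D3(BJ)/def2-SVP in the gas phase. The bromo partner brings a reaction energy for the bromo member of -50.1 kcal/mol in electronic energy between the separate, relaxed molecules of the two sides at ωB97M-V/def2-TZVP//B3LYP-D3(BJ)/def2-SVP in the gas phase. Next comes a reaction energy for the fluoro member of -48.7 kcal/mol in electronic energy between the separate, relaxed molecules of the two sides at ωB97M-V/def2-TZVP//B3LYP-D3(BJ)/def2-SVP in the gas phase. The hydroxymethyl partner has a reaction energy for the hydroxymethyl member of -46.0 kcal/mol in electronic energy between the separate, relaxed molecules of the two sides at ωB97M-V/def2-TZVP//B3LYP-D3(BJ)/def2-SVP in the gas phase. Does the reaction energy go along with the barrier here?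

Among the four members, in three of the four pairs that differ in both, the lower barrier in electronic energy above the separated molecules at ωB97M-V/def2-TZVP//B3LYP-D3(BJ)/def2-SVP in the gas phase goes with the lower reaction energy between the separate, relaxed molecules of the two sides, in the other one with the higher; in one further pair the barrier differs though the reaction energy does not.

Next comes the geometry of the transition state. How far apart do the reacting carbons stand? In rising order of the length of C2-C3 at the transition state: the hydroxymethyl member, 1.97 Å, and the bromo member, 1.99 Å, and the chloro member, 1.99 Å, about the same; the fluoro member, 2.03 Å. At the other contact, in rising order of the length of C4-C1 at the transition state: the fluoro member, 2.54 Å; the chloro member, 2.67 Å, and the bromo member, 2.68 Å, and the hydroxymethyl member, 2.69 Å, about the same.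

The bond orders are of Wiberg's kind, in the IAO basis, at B3LYP-D3(BJ)/def2-SVP. How far has each forming bond come at the transition state? C2-C3 has covered 50% of the way to its product bond order at the transition state of the chloro member, and C4-C1 has covered 19% of the way to its product bond order. C2-C3 has covered 50% of the way to its product bond order at the transition state of the bromo member, and C4-C1 has covered 19% of the way to its product bond order. C2-C3 has covered 48% of the way to its product bond order at the transition state of the fluoro member, and C4-C1 has covered 22% of the way to its product bond order. C2-C3 has covered 51% of the way to its product bond order at the transition state of the hydroxymethyl member, and C4-C1 has covered 20% of the way to its product bond order. The transition state is early in all four members.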